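The bromo member is `C[Si](C)(C)[C@@H:1]1[C:9](=O)[CH:3]=[C:6]1Br>>C[Si](C)(C)/[CH:1]=[C:6](/Br)[CH:3]=[C:9]=O`, and the methoxymethyl member is `COC[C:6]1=[CH:3][C:9](=O)[C@H:1]1[Si](C)(C)C>>COC/[C:6]([CH:3]=[C:9]=O)=[CH:1]/[Si](C)(C)C`. Taken from left to right as drawn, the one reaction is an electrocyclic ring opening of a cyclobutenone to a vinylketene and so is the other.

Both reactions share the same reacting skeleton. The left-hand side of each is a four-membered ring that bears a trimethylsilyl group and a ketone carbonyl. Its ring atoms run from C1, which holds the trimethylsilyl group and one hydrogen, to the carbonyl carbon C9, then to C3, which holds one hydrogen, and on to C6, which closes back to C1; C3 and C6 share the ring's double bond. The right-hand side of each is an open chain, with the trimethylsilyl group at its C1 end and the ketene unit, in which C9 holds the oxygen, at the other end. C9-C1 breaks, and the ring is gone. C9-C3 rises to a double bond, C6-C1 rises to a double bond, and C3-C6 drops to a single bond. The one group that is changed stands directly on C6, an atom whose bonds change: a bromine atom in the bromo member, and a methoxymethyl group, joined through its methylene carbon, in the methoxymethyl member. On the left-hand side, C6 is a ring atom bonded to C1 and C3; on the right-hand side, it is the chain atom between C1 and C3.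

A difference of 1.0 kcal/mol or less is too close to call; above that, the lower reaction energy is the more negative or less positive one; what is compared throughout is the reaction energy at B3LYP-D3(BJ)/def2-SVP in the gas phase; right-hand side less left-hand side, taken between the reactant and the product, each at its lowest located minimum: that is either member's reaction energy; neither kind of energy has structures of its own: structures and harmonic frequencies are those of B3LYP-D3(BJ)/def2-SVP; each free energy is that of ideal gases at 1 atm and 298.15 K. The reaction energies in electronic energy are -2.9 kcal/mol (the bromo member) and -3.9 kcal/mol (the methoxymethyl member), 1.0 kcal/mol from each other: no lower member is named. For the reaction energy in free energy the calculation returns -4.6 kcal/mol for the bromo member and -5.9 kcal/mol for the methoxymethyl member: the methoxymethyl member is lower in reaction energy by 1.3 kcal/mol. The methoxymethyl member's reaction energy less the bromo member's equals the energy of an exchange on paper, in which the methoxymethyl member's reaction runs forwards and the bromo member's backwards. From electronic energy to free energy, -1.7 kcal/mol is the shift of the bromo member's reaction energy and -2.0 kcal/mol that of the methoxymethyl member's; the difference between the two changes by 0.3 kcal/mol, from -1.0 kcal/mol to -1.3 kcal/mol. In this class, where 275 pairs of 256 reactions are counted, a reaction energy shifts by 2.0 kcal/mol in the median, a difference by 0.5 kcal/mol (sizes only); eight in ten differences change by 1.0 kcal/mol at most; ranking is possible in electronic energy for 198 pairs: in free energy the ranking comes out the same in 188, opposite in none, too close to call in 10; this pair was itself counted. Looking ahead to the next pair of this class, the difference in electronic energy is kept as the estimate in free energy, with 1.0 kcal/mol either way covering eight cases out of ten; of the 198 ranked pairs the ranking survives in 188; one reaction energy alone shifts by 2.0 kcal/mol in the median, at least double the 0.5 kcal/mol of a difference; whether the harmonic treatment is right in itself, these counts do not say. Held against that rule, this pair's difference changes by 0.3 kcal/mol, within the rule's 1.0 kcal/mol; and a ranking is possible in free energy (the methoxymethyl member lower) but not in electronic energy.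

How often such an estimate holds was counted on some computed cases of the class; for further cases it may hold less often.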